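The bonds to make and break stand in the drawing `N[C@@H:5](CCO)[C:2]#[N:9]>>N[C@@H:5](CCO)[N+:9]#[C-:2]`: C5-N9 forms and C5-C2 breaks. The steps classed with this one are steps that start from one molecule, taken from two public data sets and computed anew; they share one pattern of bonds with it: a carbon-nitrogen bond forms and a carbon-carbon bond breaks. Of a structure only the changing bonds, and which of them have an atom in common, decide on membership; 10 non-hydrogen atoms is the largest member's size. The reactant, `[N:9]#[C:2][C@@H:5](N)CCO`, is an open-chain nitrile with no formal charges. Its carbon C5 is a stereocentre and carries four different substituents: a hydrogen, an amino group, a two-carbon chain ending in a hydroxyl group, and the cyano group. Within that cyano group, C2 is the carbon and N9 the nitrogen, joined to each other by a triple bond. C2 is attached to C5 on its other side, whereas N9 is a terminal atom with no further neighbour. The reacting atoms are these three, and C5 is the atom that both changing bonds have in common. One molecule goes in and one comes out, with the same atoms in each, and the step is an isomerisation. The product, `[C-:2]#[N+:9][C@@H:5](N)CCO`, is an isocyanide: C5 now bears N9 where it bore C2, N9 carries a formal positive charge, and C2, now the terminal atom, carries a formal negative charge. Counted from the minimum at the reactant end of the path: electronic energies, gas phase, geometries from B3LYP-D3(BJ)/def2-SVP throughout. The barrier of this step: 41.1 kcal/mol at B3LYP-D3(BJ)/def2-SVP; 41.8 kcal/mol at ωB97M-V/def2-TZVP; the move, +0.7 kcal/mol. Of its class 297 steps are computed alike: for them that move has a median of -1.9 kcal/mol, and eight of ten lie between -5.2 kcal/mol and +5.7 kcal/mol: this step lies inside that span. Here the allowance outweighs the class's median move, -1.9 kcal/mol; what carries over to a next step computed alike is the barrier at B3LYP-D3(BJ)/def2-SVP plus the class's median, with an allowance of 7.6 kcal/mol, as an estimate of the barrier at ωB97M-V/def2-TZVP: eight of ten or more of the counted steps lay inside. Left as it stands, this step's 41.1 kcal/mol at B3LYP-D3(BJ)/def2-SVP lies 0.7 kcal/mol from its barrier at ωB97M-V/def2-TZVP; once the median is added the distance is 2.6 kcal/mol (the sum: 39.2 kcal/mol): within the allowance; on this step the median added makes the miss larger, not smaller. The 297 steps counted include this step.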